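`C[C:6]1(C)[CH:8]=[CH:3][CH:9]=[C:2](c2ccc(F)cc2)[S:4]1>>C[C:6](C)=[CH:8]/[CH:3]=[CH:9]\[C:2](c1ccc(F)cc1)=[S:4]`

`C[Si](C)(C)[C:2]1=[CH:9][CH:3]=[CH:8][C:6](C)(C)[S:4]1>>C[Si](C)(C)[C:2](/[CH:9]=[CH:3]\[CH:8]=[C:6](C)C)=[S:4]`

Taken from left to right as drawn, the one reaction is a six-electron ring opening of a 2H-thiopyran, in which the bond from sulfur to the saturated ring carbon breaks, to an open-chain thiocarbonyl compound with a cis middle double bond and so is the other.

The 4-fluorophenyl member and the trimethylsilyl member share their skeleton: on the left-hand side of each stands a six-membered ring of five carbons and one sulfur, and the saturated ring carbon carries two methyl groups. The ring runs S4, C2, C9, C3, C8, C6, with C6 as that saturated carbon, joined to S4, and the two ring double bonds are C9-C2 and C8-C3. On the right-hand side of each stands an open chain with the thiocarbonyl sulfur at one end and the carbon with the two methyl groups at the other.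

The S4-C6 bond breaks, so the ring is lost. S4-C2 rises to a double bond, C3-C9 rises to a double bond, and C6-C8 rises to a double bond. C9-C2 drops to a single bond, and C8-C3 drops to a single bond.

The one group that is changed is the group on C2. In the 4-fluorophenyl member it is joined to C2 through a carbon of a benzene ring that has fluorine in the para position; in the trimethylsilyl member it is joined to C2 through a silicon atom bearing three methyl groups. On the left-hand side C2 is the ring carbon bonded to S4, and on the right-hand side it is the thiocarbonyl carbon. On both sides the group stands directly on C2, an atom whose bonds change, and C2 is bonded to S4, one end of the bond that breaks.

The level B3LYP-D3(BJ)/def2-SVP and electronic energy are common to the four reaction energies; both reaction energies are defined alike: the difference between the reactant and the product, each at its lowest located minimum, with the left-hand side subtracted; the structures of reactants and products were optimised once, in the gas phase, and both media use them; two reaction energies within 1.0 kcal/mol of each other are too close to call; otherwise the more negative one is named as the lower.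

In the gas phase, 13.3 kcal/mol is computed as the reaction energy of the 4-fluorophenyl member, 17.8 kcal/mol as that of the trimethylsilyl member: the 4-fluorophenyl member is lower in reaction energy by 4.5 kcal/mol.

The reaction energies in a conductor-like polarizable continuum model of toluene are 12.5 kcal/mol (the 4-fluorophenyl member) and 16.9 kcal/mol (the trimethylsilyl member), so that the 4-fluorophenyl member lies 4.4 kcal/mol lower.

Run the trimethylsilyl member's reaction forwards and the 4-fluorophenyl member's backwards, on paper: the energy of that exchange is the trimethylsilyl member's reaction energy less the 4-fluorophenyl member's.

The step from the gas phase to the conductor-like model of toluene changes the reaction energy of the 4-fluorophenyl member by -0.8 kcal/mol and that of the trimethylsilyl member by -0.9 kcal/mol; that takes the difference from +4.5 kcal/mol to +4.4 kcal/mol: a change of 0.1 kcal/mol.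

For this class the count runs over 222 pairs, which draw on 205 reactions: signs aside, the median is 0.7 kcal/mol for a reaction energy's shift and 0.3 kcal/mol for a difference's change, and 0.6 kcal/mol bounds the change in eight pairs out of ten; ranking is possible in the gas phase for 181 pairs: in the conductor-like model of toluene the ranking comes out the same in 177, opposite in none, too close to call in 4; this pair is part of that count.

For a pair of the class that was not counted, the difference in the gas phase is kept as the estimate in the conductor-like model of toluene, with 0.6 kcal/mol either way covering eight cases out of ten; the ranking is kept in 177 of 181 ranked pairs; one reaction energy alone shifts by 0.7 kcal/mol in the median, at least double the 0.3 kcal/mol of a difference; agreement between the two settings is counted; the accuracy of the continuum model is a separate matter.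

Carried over unchanged, this pair's difference would be off by 0.1 kcal/mol, within the 0.6 kcal/mol allowed; and the 4-fluorophenyl member keeps the lower reaction energy from the gas phase to the conductor-like model of toluene.

How often such an estimate holds was counted on some computed cases of the class; for further cases it may hold less often.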